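Question: for the rearrangement `C[c:7]1[n:1][cH:8][o:5][cH:9]1>>C[C@@:7]1([CH:9]=[O:5])[N:1]=[CH:8]1`, how high is the barrier at each of the levels applied to it, and by how much does the number move when the level changes?

At the saddle point the reacting atoms form a ring of four atoms. The starting material `C[c:7]1[n:1][cH:8][o:5][cH:9]1` is a cyclic molecule in which N1 sits between C7 and C8, O5 sits between C8 and C9, and C9 is joined back to C7, the carbon that carries the methyl group. In the product `C[C@@:7]1([CH:9]=[O:5])[N:1]=[CH:8]1` the oxygen is no longer part of a cycle. The bond O5-C8 breaks, and the bond C7-C8 forms, so C7, N1 and C8 are now joined to one another in a closed loop. C9 stays attached to C7 and remains bonded to O5 as an aldehyde group outside that loop. C7 ends with four single bonds: to the methyl carbon, to C9, to N1 and to C8.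

The saddle point and the minima on both sides of it were optimised at B3LYP-D3(BJ)/def2-SVP; every other level is a single point on those geometries. Two things are open. What height does each level give for the climb from the starting material to the saddle point? And what does each level give for the energy of the product against the starting material?

One convention comes before the numbers: energies are given in electronic energy at B3LYP-D3(BJ)/def2-SVP in the gas phase, unless something else is named, and a barrier is counted from the minimum at the reactant end of the path.

For the climb, the calculation finds that on the geometries optimised at B3LYP-D3(BJ)/def2-SVP, the saddle point's and those of the minima on both sides, the barrier in electronic energy above the minimum at the reactant end of the path in the gas phase comes to 91.0 kcal/mol at B3LYP/def2-SVP, 91.0 kcal/mol at ωB97M-V/def2-TZVP and 90.7 kcal/mol at B3LYP-D3(BJ)/def2-SVP.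

The reaction energies are taken in turn, beginning with the level of the geometries. There the calculation gives a reaction energy of 46.9 kcal/mol in electronic energy between the minima at the two ends of the path at B3LYP-D3(BJ)/def2-SVP in the gas phase. With the same functional and the dispersion term left off it gives a reaction energy of 47.3 kcal/mol in electronic energy between the minima at the two ends of the path at B3LYP/def2-SVP//B3LYP-D3(BJ)/def2-SVP in the gas phase. The other functional, with its own basis set, gives a reaction energy of 45.4 kcal/mol in electronic energy between the minima at the two ends of the path at ωB97M-V/def2-TZVP//B3LYP-D3(BJ)/def2-SVP in the gas phase.

Now the shifts of the barrier against the level of the geometries, in that order of levels. According to the calculation, going from B3LYP-D3(BJ)/def2-SVP to B3LYP/def2-SVP//B3LYP-D3(BJ)/def2-SVP, in electronic energy in the gas phase, moves the barrier, counted from the minimum at the reactant end of the path, by 0.3 kcal/mol, which counts as about the same. For the other functional, going from B3LYP-D3(BJ)/def2-SVP to ωB97M-V/def2-TZVP//B3LYP-D3(BJ)/def2-SVP, in electronic energy in the gas phase, moves the barrier, counted from the minimum at the reactant end of the path, by 0.3 kcal/mol, which counts as about the same.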